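`C1C[C:2](=[CH2:5])[C:1]1=[CH2:9].O=C[CH:7]=[CH2:3]`

What changes in this ring closure when the formyl group on C7 gives way to a trifluoroacetyl group?

Start with the bonds. C9-C3 and C5-C7 have to form, and no bond breaks outright. Alongside them C1-C2 rises to a double bond, while C9-C1, C2-C5 and C3-C7 each drop to a single bond. You can follow every atom in the formyl member: `C1C[C:2](=[CH2:5])[C:1]1=[CH2:9].O=C[CH:7]=[CH2:3]>>O=C[C@@H:7]1[CH2:5][C:2]2=[C:1](CC2)[CH2:9][CH2:3]1`.

Both members start from the diene `C=C1CCC1=C`. Its partner is `[CH2:3]=[CH:7]C=O` in the formyl member and `[CH2:3]=[CH:7]C(=O)C(F)(F)F` in the trifluoroacetyl member. C7 and C3 are the two ends of the partner's carbon-carbon double bond. The group that varies stands directly on C7, an atom that gains a bond, while C3 is a plain methylene end. The swap itself puts a trifluoromethyl group in place of the hydrogen on the carbonyl carbon.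

A few questions are now open. How high is the barrier with each group? What happens at the new bond on C7, right beside the group? How evenly do the two new bonds form? Where does the step end?

Take the barrier. Barriers are counted from the separated molecules; unless something else is named they are given in electronic energy, in the gas phase, at ωB97M-V/def2-TZVP//B3LYP-D3(BJ)/def2-SVP. The members are compared by their exo transition states, and the endo ones are left out. For this pair of reactions, going from the formyl member to the trifluoroacetyl member lowers the barrier in electronic energy above the separated molecules at ωB97M-V/def2-TZVP//B3LYP-D3(BJ)/def2-SVP in the gas phase by 4.2 kcal/mol, from 17.7 kcal/mol to 13.5 kcal/mol.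

Now look at the transition states. Bond orders are Wiberg bond orders in the IAO basis, at B3LYP-D3(BJ)/def2-SVP. The transition state is early in both members. The bond to ask about is C5-C7, closing on the atom that carries the group. At the transition state of the formyl member, C5-C7 is less advanced than C9-C3. Turning to the other group, at the transition state of the trifluoroacetyl member, C9-C3 is further along than C5-C7.

How far has each bond come when the two members stand side by side? The two members are about the same in the mean share of their change in bond order that the two forming bonds have made, the share of its change in bond order that C9-C3 has made and the share of its change in bond order that C5-C7 has made, all at the transition state. And how evenly do the two bonds change? In the calculation, the synchronicity at the transition state of the trifluoroacetyl member, 0.53, is smaller than that at the transition state of the formyl member, 0.64.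

Where does the step end? Each product carries a new six-membered ring fused to the four-membered ring along C1-C2: `O=C[C@H]1CCC2=C(CC2)C1` for the formyl group and `O=C([C@@H]1CCC2=C(CC2)C1)C(F)(F)F` for the trifluoroacetyl group. Between these two ends of the path, the reaction energy in electronic energy between the separate, relaxed molecules of the two sides at ωB97M-V/def2-TZVP//B3LYP-D3(BJ)/def2-SVP in the gas phase for the trifluoroacetyl member, -45.2 kcal/mol, is lower than that for the formyl member, -43.8 kcal/mol.

To close, set this beside the figures we began with: the barrier in electronic energy above the separated molecules at B3LYP-D3(BJ)/def2-SVP in the gas phase for the trifluoroacetyl member, 5.3 kcal/mol, is lower than that for the formyl member, 9.9 kcal/mol.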